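`COC(=O)[C:1]1=[C:7](OC)[CH2:8][S:4](=O)(=O)[CH2:2]1>>COC(=O)[C:1]([C:7](OC)=[CH2:8])=[CH2:2].O=[S:4]=O`

`COC[C:1]1=[C:7](OC)[CH2:8][S:4](=O)(=O)[CH2:2]1>>COC[C:1]([C:7](OC)=[CH2:8])=[CH2:2].O=[S:4]=O`

Read from left to right, both reactions drawn here are of one class: each is a cheletropic loss of sulfur dioxide from a 3-sulfolene to a diene.

A single substituent distinguishes the two reactants: the group on C1 is a methoxycarbonyl group, attached through its carbonyl carbon, in the methoxycarbonyl member, and a methoxymethyl group, attached through its methylene carbon, in the methoxymethyl member. The rest of the drawing is common to both. Each reactant is a five-membered ring of four carbons and one sulfur. Going round that ring, C1 is double-bonded to C7, C7 is joined to the methylene carbon C8, C8 to S4, S4 to the methylene carbon C2, and C2 back to C1. S4 carries two oxygens, and C7 carries a methoxy group. In both members, C8-S4 and C2-S4 break, and no bond forms between atoms that were unbonded. C8-C7 and C1-C2 each rise to a double bond, and C7-C1 drops to a single bond. The changed group therefore sits directly on an atom whose bonds change: C1 is an end of both C7-C1 and C1-C2. C1 holds no bond to S4, but it stands next to C2, which does. The products are sulfur dioxide, containing S4, and an open-chain diene with C2 and C8 as its methylene ends. The diene keeps the methoxy group on C7 and the varied group on C1.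

The numbers compared are electronic energies in the gas phase; the two barriers have one kind of zero: the reactant at its lowest located minimum; the geometries come from B3LYP-D3(BJ)/def2-SVP for both levels; two barriers that lie 1.0 kcal/mol or less apart count as too close to call.

At B3LYP-D3(BJ)/def2-SVP one finds a barrier of 20.0 kcal/mol for the methoxycarbonyl member and of 17.5 kcal/mol for the methoxymethyl member; the methoxymethyl member's is the lower by 2.5 kcal/mol.

For the methoxycarbonyl member the barrier at ωB97M-V/def2-TZVP is 33.6 kcal/mol, for the methoxymethyl member it is 31.8 kcal/mol; the gap is 1.8 kcal/mol, and the lower barrier is the methoxymethyl member's.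

From B3LYP-D3(BJ)/def2-SVP to ωB97M-V/def2-TZVP the methoxycarbonyl member's barrier moves by +13.6 kcal/mol and the methoxymethyl member's by +14.3 kcal/mol; the methoxymethyl member's barrier less the methoxycarbonyl member's makes a gap of -2.5 kcal/mol before the change and of -1.8 kcal/mol after, a move of 0.7 kcal/mol.

Among 397 counted pairs that 293 reactions of the class form, a single barrier moves by a median of 13.9 kcal/mol, the gap of a pair by a median of 0.6 kcal/mol, signs left aside; eight of ten gaps keep within 1.1 kcal/mol; where the gap is called at B3LYP-D3(BJ)/def2-SVP, in 225 pairs, the order holds at ωB97M-V/def2-TZVP in 188, turns in none and is too close to call in 37; the count holds this pair too.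

When a further pair of the class is taken up, the gap at B3LYP-D3(BJ)/def2-SVP stands for the gap at ωB97M-V/def2-TZVP, give or take 1.1 kcal/mol in eight cases of ten; against a gap's 0.6 kcal/mol, a barrier's own median move is 13.9 kcal/mol: twice as much or more; none of these numbers says how accurate either level is.

Worked on this pair: a move of 0.7 kcal/mol, within the 1.1 kcal/mol that eight of ten keep; the methoxymethyl member has the lower barrier at B3LYP-D3(BJ)/def2-SVP and at ωB97M-V/def2-TZVP alike: the order holds.

How often such an estimate holds was counted on some computed cases of the class; for further cases it may hold less often.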